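Frontier orbitals open these notes, for the step `[CH:1]#[N+:7][NH-:3].C1CC1[C:6](C1CC1)=[O:2]>>C1CC1[C:6]1(C2CC2)[NH:3][N:7]=[CH:1][O:2]1`. The step drawn here, read from left to right, is a 1,3-dipolar cycloaddition of a nitrile imine to a carbonyl group. Partner A is `[CH:1]#[N+:7][NH-:3]`, which bears C1, N3 and N7, and partner B is `[O:2]=[C:6](C1CC1)C1CC1`, which bears O2 and C6. The calculation places the HOMO of partner A at -6.5 eV at B3LYP-D3(BJ)/def2-SVP and the LUMO of partner A at -0.7 eV at B3LYP-D3(BJ)/def2-SVP. Across from them stand the HOMO of partner B at -6.8 eV at B3LYP-D3(BJ)/def2-SVP and the LUMO of partner B at -0.6 eV at B3LYP-D3(BJ)/def2-SVP. Which way do electrons flow across the pair? Two gaps bear on that question: the gap from the HOMO of partner A to the LUMO of partner B at B3LYP-D3(BJ)/def2-SVP, 6.0 eV, and the gap from the HOMO of partner B to the LUMO of partner A at B3LYP-D3(BJ)/def2-SVP, 6.2 eV, are about the same.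

Now the drawing. Partner A is a chain of three atoms, C1, N7 and N3, with a formal plus on N7 and a formal minus on N3. C1 and N3 each bear one hydrogen. In partner B, C6 is the carbonyl carbon, O2 is its oxygen, and C6 carries two cyclopropyl groups. Two bonds form, C1-O2 and N3-C6. O2-C6 drops to a single bond. C1-N7 is drawn triple on the left and double on the right. The product ring holds five atoms: C1, N7, N3, C6 and O2. The cyclopropyl groups stay on C6 as spectators in the drawing. Open questions: how long are the new contacts at the saddle point, does one new bond outrun the other, which partner gives up charge, and what does bending each partner cost?

The reacting atoms form a ring of five atoms at the transition state, with C1-O2 at 2.00 Å and N3-C6 at 2.20 Å at the transition state. The finished ring has C1-O2 measuring 1.36 Å at the product end of the path and N3-C6 measuring 1.49 Å. Charges are IAO charges and bond orders are Wiberg bond orders in the IAO basis, at B3LYP-D3(BJ)/def2-SVP. How far has each new bond come? C1-O2 has covered 29% of the way to its product bond order at the transition state, and N3-C6 has covered 30% of the way to its product bond order. Does one of them outrun the other? At the transition state, N3-C6 and C1-O2 are about equally far along. The bonds already present show a C1-N7 bond order of 2.11 at the transition state and an O2-C6 bond order of 1.50. Where on the path does this point lie? The transition state is early, and the path has a single stage.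

Back to the direction of electron flow. Partner A has given up 0.07 e of charge at the transition state, and partner B has taken up 0.07 e of charge at the transition state.

Energies come last. Unless something else is named, barriers are counted from the separated molecules and given in electronic energy with zero-point energy, in the gas phase, at B3LYP-D3(BJ)/def2-TZVP//B3LYP-D3(BJ)/def2-SVP. How high is the climb? The calculation gives a 13.6 kcal/mol barrier above the separated molecules, in electronic energy with zero-point energy at B3LYP-D3(BJ)/def2-TZVP//B3LYP-D3(BJ)/def2-SVP in the gas phase. What does bending each partner cost, and what comes back from their contact? The 19.1 kcal/mol of electronic energy to distort partner A, the 6.8 kcal/mol of electronic energy to distort partner B and the electronic interaction energy of -16.4 kcal/mol between them add up to the barrier of 9.5 kcal/mol in electronic energy above the separated molecules at B3LYP-D3(BJ)/def2-SVP in the gas phase. Where does the step end? It ends at a reaction energy of -31.2 kcal/mol between the separate, relaxed molecules of the two sides, in electronic energy with zero-point energy at B3LYP-D3(BJ)/def2-TZVP//B3LYP-D3(BJ)/def2-SVP in the gas phase. For steps of this kind the more reliable ωB97M-V/def2-TZVP puts the reaction energy about 13 kcal/mol lower than B3LYP-D3(BJ)/def2-TZVP does, which would make it about -44 kcal/mol with zero-point energy for this step.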